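`C[C:9]1=[CH:4][CH2:3][CH:5]=[C:2](C(=O)C(F)(F)F)[CH2:6]1`

Note to self, reading the drawing. On the ring of the reactant, a methyl group stands on C9 and a trifluoroacetyl group on C2, and the reacting methylene carbon C6 lies between these two. The other reacting carbon, C3, is also a methylene carbon and lies opposite C6 in the six-membered ring. Neither C3 nor C6 bears a substituent besides hydrogen.

The reaction as drawn: `C[C:9]1=[CH:4][CH2:3][CH:5]=[C:2](C(=O)C(F)(F)F)[CH2:6]1>>C[c:9]1[cH:4][cH:3][cH:5][c:2](C(=O)C(F)(F)F)[cH:6]1.[H][H]`.

The step drawn here, read from left to right, is a loss of dihydrogen from a cyclohexa-1,4-diene to an arene.

The left side is one molecule, the diene `C[C:9]1=[CH:4][CH2:3][CH:5]=[C:2](C(=O)C(F)(F)F)[CH2:6]1`, with its ring double bonds drawn at C4-C9 and C2-C5. The right side is two molecules: the arene `C[c:9]1[cH:4][cH:3][cH:5][c:2](C(=O)C(F)(F)F)[cH:6]1`, a benzene ring with the methyl and trifluoroacetyl groups meta to each other, and dihydrogen `[H][H]`. New on the product side is H3-H6, the bond between the two named hydrogens. Gone are H3-C3 and C6-H6, one bond at each methylene carbon, and C3 and C6 each end as a ring carbon with one hydrogen. In the arene, C3-C4, C3-C5, C9-C6 and C6-C2 gain double-bond character. C4-C9 and C2-C5, drawn double in the diene, are arene ring bonds on the right.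

A reaction energy here is the product side's energy less the reactant side's, taken between the separate, relaxed molecules of the two sides; the level is B3LYP-D3(BJ)/def2-SVP in the gas phase, for geometries and harmonic frequencies too; throughout this class one molecule becomes two; free energies are for ideal gases at 298.15 K, each species at 1 atm. This step's reaction energy: 1.4 kcal/mol in electronic energy, -13.2 kcal/mol in free energy; the correction is -14.6 kcal/mol. One molecule ends as two, so vibration has turned into free motion: the entropy term alone comes to -9.0 kcal/mol; the remaining -5.6 kcal/mol of the correction comes from zero-point energy and thermal enthalpy. Leaving the class aside and counting all 8,144 computed steps in which one molecule becomes two, none larger than 24 non-hydrogen atoms, the median of the corrections is -15.1 kcal/mol and four in five fall between -17.1 kcal/mol and -13.3 kcal/mol; a step of an unknown class can go by this: take 15.1 kcal/mol off its electronic reaction energy, give or take 2.0 kcal/mol. That margin comes from the steps counted, most of which lose a small molecule, and does not hold for every class: many steps that split a molecule take off about 18 kcal/mol. Counting this class alone, 117 steps give a median correction of -13.8 kcal/mol, four in five between -15.3 kcal/mol and -13.3 kcal/mol; the step told here stands inside that range. For a further step of the class: take 13.8 kcal/mol off its electronic reaction energy to obtain the one in free energy; margin 1.5 kcal/mol (how far that range reaches from its median); the margins told here describe the correction's spread, not the reaction energy's accuracy. Worked on this step, the rule by the count of molecules gives -13.7 kcal/mol; computed: -13.2 kcal/mol; 0.5 kcal/mol apart, inside the count's margin of 2.0 kcal/mol. By the class's median, 1.4 kcal/mol less 13.8 kcal/mol, the estimate for this step is -12.4 kcal/mol: a gap of 0.8 kcal/mol to the computed -13.2 kcal/mol, inside the class's margin of 1.5 kcal/mol; here the coarser rule comes nearer.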